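Student: In this rearrangement, which bonds change, in what sequence, and how high is the climb?

Let us begin with the drawn structures. The reactant is `N/[CH:7]=[C:3](/O)C[C:1](=O)[OH:9]` and the product is `N[CH:7]([OH:9])[C:3]1(O)C[C:1]1=O`. C7 carries an amino group and is joined to C3 by a double bond. C3 carries a hydroxyl group and a methylene group, and that methylene group leads on to C1. C1 is the carbon of a carboxylic acid, with a carbonyl oxygen and the hydroxyl oxygen O9. In the product the C1-C3 bond forms, so C1, C3 and the methylene carbon make a ring of three atoms. The C7-O9 bond forms, the C1-O9 bond breaks, and the C3-C7 bond drops to a single bond. The reacting atoms C1, C3, C7 and O9 form a ring of four atoms at the transition state.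

What would one expect from these structures alone? A forecaster who saw no number reasoned that C3 would attack C1 with a push from the nitrogen on C7. It expected O9 to let go of C1 only once the contact between C1 and C3 was made, and it expected O9 then to swing over to C7. The forecaster concluded that the path would run in two stages through a single saddle point. The forecaster argued that the small ring ketone and the poorly aligned oxygen shift should give a late transition state. It also expected the barrier to be very high for a neutral molecule in the gas phase.

Now we walk along the path. Two conventions come first: the bond orders are of Wiberg's kind, in the IAO basis and the charges are IAO charges. Also, energies are given in electronic energy at B3LYP-D3(BJ)/def2-SVP in the gas phase, unless something else is named, and a barrier is counted from the minimum at the reactant end of the path.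

Look at the start of the stretch, and ask where C1 stands relative to C3 and where O9 stands relative to its two carbons. The calculation gives that at 1% of the stretch of the path in which the bonds change the electronic energy at B3LYP-D3(BJ)/def2-SVP in the gas phase is 34.1 kcal/mol above the minimum at the reactant end of the path, with C1-C3 at 2.05 Å (bond order 0.11), C7-O9 at 2.49 Å (0.01), C1-O9 at 1.38 Å (1.01).

Next, look at the middle of the stretch and ask the same of the same three bonds. There, at 50% of that stretch the energy is 81.0 kcal/mol, with C1-C3 at 1.56 Å (bond order 0.76), C7-O9 at 1.96 Å (0.40), C1-O9 at 1.68 Å (0.54).

Where is the top of the path? By the calculation, the transition state comes at 47% of the stretch of the path in which the bonds change. On its position: the blind forecast that the transition state would be late does not hold: judged by how far the bond changes have come, the transition state is central.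

Do the bonds change one by one? For the ring closure, C1-C3 is half changed at 29% of the stretch of the path in which the bonds change. For the bond that the acid gives up, C1-O9 is half changed at 51% of that stretch. On the sequence: the blind forecast that C1-C3 would change before C1-O9 along the path holds: along the path C1-C3 changes before C1-O9. For the new bond to oxygen, along the path C1-C3 changes before C7-O9. On the shape of the path: the blind forecast that the path would run in two stages does not hold: along the path the bonds change in one stage.

How high is the climb? The calculation gives an 81.3 kcal/mol barrier in electronic energy above the minimum at the reactant end of the path at B3LYP-D3(BJ)/def2-SVP in the gas phase. Beside it stands an 81.4 kcal/mol barrier in electronic energy above the minimum at the reactant end of the path at ωB97M-V/def2-TZVP//B3LYP-D3(BJ)/def2-SVP in the gas phase. On the height: the blind forecast of 58.0 kcal/mol for the barrier in electronic energy above the minimum at the reactant end of the path at B3LYP-D3(BJ)/def2-SVP in the gas phase came out 23.3 kcal/mol too low.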